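Which bonds change in the step `O=c1o[cH:5][cH:2][cH:7][c:9]1C(F)(F)F.C[C:8]#[C:6]Br>>C[C:8]1=[C:6](Br)[C@@H:5]2OC(=O)[C@@:9]1(C(F)(F)F)[CH:7]=[CH:2]2`, and where does the shift of its computed barrier stand in its class?

The answer starts at the reacting atoms. In `O=c1o[cH:5][cH:2][cH:7][c:9]1C(F)(F)F`, a six-membered ring of five carbons and one oxygen, the trifluoromethyl group sits on C9, and C9 is bonded to the carbonyl carbon of the ring. C5 carries a hydrogen and is bonded to the ring oxygen. C2 and C7, the two atoms between C5 and C9, carry one hydrogen each. In `C[C:8]#[C:6]Br` the methyl group sits on C8 and the bromine atom on C6.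

The step drawn here, read from left to right, is a Diels-Alder reaction of a 2-pyrone with an alkyne.

Two bonds form. C9-C8 joins the carbon bearing the trifluoromethyl group to the carbon bearing the methyl group, and C5-C6 joins the carbon next to the ring oxygen to the carbon bearing the bromine atom. With the ring of `O=c1o[cH:5][cH:2][cH:7][c:9]1C(F)(F)F` drawn in alternating bonds, C2-C5 and C9-C7 are double, and each of them drops to a single bond. C7-C2 rises to a double bond. C8-C6 is a triple bond in `C[C:8]#[C:6]Br` and a double bond in `C[C:8]1=[C:6](Br)[C@H:5]2[CH:2]=[CH:7][C@:9]1(C(F)(F)F)C(=O)O2`. In `C[C:8]1=[C:6](Br)[C@H:5]2[CH:2]=[CH:7][C@:9]1(C(F)(F)F)C(=O)O2`, C5 and C9 are the bridgeheads of a bicyclic skeleton with three two-atom bridges: C8-C6, C7-C2, and the pair of the ring oxygen and the carbonyl carbon. C5 and C9 each have four neighbours there and are drawn as stereocentres.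

The geometries are those optimised in the gas phase, and a solvent model enters by single-point energies on them; the zero of every barrier is the separated molecules; barriers are told in electronic energy, at B3LYP-D3(BJ)/def2-SVP. In the gas phase this step's barrier is 18.3 kcal/mol; in a conductor-like polarizable continuum model of acetonitrile it is 20.2 kcal/mol, and the shift is +1.9 kcal/mol. Across the 389 steps counted in this class, the median of the shifts is +1.3 kcal/mol, and +0.4 kcal/mol to +2.2 kcal/mol is the span of eight in ten; this step is one of the counted; it lies within that span. With a further step of the class in view, the barrier in the gas phase plus 1.3 kcal/mol serves as the estimate of the one in the conductor-like model of acetonitrile; the margin that goes with the estimate is 0.9 kcal/mol (so far does the span reach from its median); the margin speaks of the shift alone and leaves open whether the continuum model is right; with 0.9 kcal/mol of margin on 1.3 kcal/mol, eight cases of ten share the sign of the shift, while its size runs from +0.4 kcal/mol to +2.2 kcal/mol. On the present step 18.3 kcal/mol plus 1.3 kcal/mol comes out at 19.6 kcal/mol, and the calculation in the conductor-like model of acetonitrile has 20.2 kcal/mol, and that leaves 0.6 kcal/mol, inside the margin; with nothing added the gap would be 1.9 kcal/mol.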